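`CN(C)[C:5](=O)[CH:3](C)[C-:2]=[NH2+:4]`

Of C5-C2 and C5-C3, which bond has to be made and which broken in `CN(C)[C:5](=O)[CH:3](C)[C-:2]=[NH2+:4]>>CN(C)[C:5](=O)/[C:2]([NH2:4])=[CH:3]/C`? The steps classed with this one are steps that start from one molecule, taken from a public data set and computed anew; they share one pattern of bonds with it: a carbon-carbon bond forms, a carbon-carbon bond breaks, a carbon-carbon single bond becomes a double bond and a carbon-nitrogen double bond becomes a single bond. The sorting looks at the changing bonds and at which of them share an atom, at nothing beyond in the molecule; the members hold up to 10 non-hydrogen atoms. Read the labels and you have your answer: C5-C2 forms, C5-C3 breaks. What is the reactant? It is one neutral molecule with formal charges on two neighbouring atoms: C2 carries the negative charge and bears no hydrogen, and N4, doubly bonded to it, carries the positive charge and two hydrogens. C3 is a saturated carbon bearing a methyl group, one hydrogen, C2 and C5. And C5? It is the carbonyl carbon of the dimethylamide group, with its oxygen and the nitrogen with two methyl groups. What is new in the product? It has no formal charges: C2-C3 rises to a double bond and C2-N4 drops to a single bond. C2 now bears C5, C3 and the amino group of N4 with its two hydrogens, and C3 bears the methyl group and one hydrogen. And at the saddle point? Three of the four labelled atoms form a ring there, and the fourth lies outside it. Electronic energies in the gas phase, barriers from the minimum at the reactant end of the path; both levels on geometries from B3LYP-D3(BJ)/def2-SVP. Between B3LYP-D3(BJ)/def2-SVP and ωB97M-V/def2-TZVP this step's barrier moves by +3.0 kcal/mol: from 26.5 kcal/mol to 29.5 kcal/mol. Eight of ten of the 137 steps of its class computed alike show a move between +1.8 kcal/mol and +5.4 kcal/mol, with a median of +3.5 kcal/mol: this step lies inside that span. Take the barrier at B3LYP-D3(BJ)/def2-SVP of a next step computed alike and add the median of its class; the barrier at ωB97M-V/def2-TZVP should lie within 1.9 kcal/mol of that: of the steps counted, eight of ten or more bear that out. Taken as it is, this step's barrier at B3LYP-D3(BJ)/def2-SVP misses the one at ωB97M-V/def2-TZVP by 3.0 kcal/mol; the class's median added gives a sum of 30.0 kcal/mol, 0.5 kcal/mol away: within the allowance. This step is one of the 137 steps counted.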